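Let us start with what is drawn on the board. On one side we have `[N-:7]=[N+:8]=[O:2]`, a chain of three atoms with N7 at one end, N8 in the centre and O2 at the other end. On the other side we have `C1CC([C:9]2=[CH:3]CCCC2)C1`, a six-membered ring with one double bond, C3-C9. C9 carries the cyclobutyl group and a ring methylene, while C3 carries a hydrogen and a ring methylene. The two ends of the chain differ and the two ends of the double bond differ, so there are two ways to join them.

One way is `[N-:7]=[N+:8]=[O:2].C1CC([C:9]2=[CH:3]CCCC2)C1>>C1CC([C@:9]23CCCC[C@H:3]2[O:2][N:8]=[N:7]3)C1`, where O2-C3 forms and N7-C9 forms. We call this the cyclobutyl-bearing carbon at nitrogen path. The other way is `[N-:7]=[N+:8]=[O:2].C1CC([C:9]2=[CH:3]CCCC2)C1>>C1CC([C@@:9]23CCCC[C@@H:3]2[N:7]=[N:8][O:2]3)C1`, where O2-C9 forms and N7-C3 forms. This one is the cyclobutyl-bearing carbon at oxygen path. Each way makes two new bonds and closes a new ring of five atoms. In each, C3-C9 drops to a single bond and O2-N8 drops to a single bond.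

Which pairing should come with the lower barrier? The forecaster reasoned that electrons would flow from the alkene into the chain. It reasoned that the largest acceptor lobe would sit on N7, and it reasoned that O2 would couple best with a carbon developing positive character. The forecaster argued that alkyl groups would push density toward C3, so the donor lobe should be larger there. It also argued that C9 would bear a partial positive charge best. The forecaster expected that N7 on C3 with O2 on C9 would have the lower barrier.

Before any height goes on the board: here the level is ωB97M-V/def2-TZVP//B3LYP-D3(BJ)/def2-SVP in the gas phase, energies are told in electronic energy and a barrier is measured from the separated molecules, save where something else is named. The blind forecast that the cyclobutyl-bearing carbon at oxygen path would have the lower barrier does not hold: the barrier in electronic energy above the separated molecules at ωB97M-V/def2-TZVP//B3LYP-D3(BJ)/def2-SVP in the gas phase on the cyclobutyl-bearing carbon at nitrogen path, 29.5 kcal/mol, and that on the cyclobutyl-bearing carbon at oxygen path, 28.5 kcal/mol, are about the same.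

Across the fork, the barrier in electronic energy above the separated molecules at ωB97M-V/def2-TZVP//B3LYP-D3(BJ)/def2-SVP in the gas phase of the cyclobutyl-bearing carbon at oxygen path and that of the cyclobutyl-bearing carbon at nitrogen path lie 1.0 kcal/mol apart, which counts as about the same. On that gap, the cyclobutyl-bearing carbon at oxygen path and the cyclobutyl-bearing carbon at nitrogen path lie too close to name a winner.

Now let us look inside the two saddle points, where the reacting atoms form a ring of five atoms on each path. One definition comes before we go on: by bond order is meant the Wiberg bond order in the IAO basis, by charge the IAO charge, at B3LYP-D3(BJ)/def2-SVP. The two paths are about the same in the mean share of their change in bond order that the two forming bonds have made, the charge on O2, the charge on N7 and the synchronicity, all at the transition state.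

What we can still set side by side is the pair of alkene carbons. The saddle point of the first path carries C3 with a charge of -0.07 e at the transition state of the cyclobutyl-bearing carbon at nitrogen path and C9 with a charge of 0.03 e. Turning to the other path, its saddle point carries C3 with a charge of -0.13 e at the transition state of the cyclobutyl-bearing carbon at oxygen path and C9 with a charge of 0.09 e.

The two products differ in which ring atom sits on which carbon. For the overall step, the reaction energy in electronic energy between the separate, relaxed molecules of the two sides at ωB97M-V/def2-TZVP//B3LYP-D3(BJ)/def2-SVP in the gas phase on the cyclobutyl-bearing carbon at nitrogen path, -14.1 kcal/mol, and that on the cyclobutyl-bearing carbon at oxygen path, -14.9 kcal/mol, are about the same.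

Last on the board is the pair of barriers at the level used for the geometries: the barrier in electronic energy above the separated molecules at B3LYP-D3(BJ)/def2-SVP in the gas phase on the cyclobutyl-bearing carbon at nitrogen path, 23.7 kcal/mol, and that on the cyclobutyl-bearing carbon at oxygen path, 22.8 kcal/mol, are about the same.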